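Take the reaction as drawn, `N#CC[N:5]=[N+:9]=[N-:2].C[Si](C)(C)[C:4]#[CH:1]>>C[Si](C)(C)[c:4]1[n:2][n:9][n:5](CC#N)[cH:1]1`, and look at which groups stand on the reacting atoms. As drawn, from left to right, this step is a 1,3-dipolar cycloaddition of an azide to an alkyne.

What does the azide carry? Its N5 bears a methylene carbon, and that methylene carries a cyano group. N9 stands next to N5 and has the formal positive charge, while N2, the terminal nitrogen, has the formal negative charge. And the alkyne? C4 bears a trimethylsilyl group, C1 bears a hydrogen atom, and you find a triple bond between these two carbons. Which bonds must form? Two: N5-C1 joins the substituted nitrogen to the carbon with the hydrogen atom, and N2-C4 joins the terminal nitrogen to the carbon with the silyl group. In the product you find a five-membered ring, running from C1 through C4, N2, N9 and N5 and back to C1. There C1-C4 and N9-N2 are both ring bonds.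

The barriers told here are electronic energies, all at B3LYP-D3(BJ)/def2-SVP; the zero of every barrier is the separated molecules; every structure stays as optimised in the gas phase; a solvent model changes the energy alone. For this step the calculation gives a barrier of 10.6 kcal/mol in the gas phase and of 12.7 kcal/mol in a conductor-like polarizable continuum model of acetonitrile: the change of medium shifts the barrier by +2.1 kcal/mol. With 486 steps of this class counted, a median shift of +2.0 kcal/mol is found, and a span of +1.0 kcal/mol to +3.1 kcal/mol for eight of ten; this step belongs to those counted and lies within that span. If a further step of this class is in question, the barrier in the conductor-like model of acetonitrile is estimated as the one in the gas phase plus 2.0 kcal/mol; that estimate has a margin of 1.1 kcal/mol (so far does the span reach from its median); the margin is as wide as the shift scatters in the class and says nothing of a model's accuracy; the margin of this class is larger than half of its median shift (1.1 kcal/mol against 2.0 kcal/mol): in eight of ten counted steps the barrier shifts the same way, by +1.0 kcal/mol at one end and +3.1 kcal/mol at the other. On the present step 10.6 kcal/mol plus 2.0 kcal/mol comes out at 12.6 kcal/mol; computed in the conductor-like model of acetonitrile, the barrier is 12.7 kcal/mol; the two lie 0.1 kcal/mol apart, inside the margin; had nothing been added, 2.1 kcal/mol would lie between the two.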